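A: Given `CC1(C)CCC[C@]2(C)[C@@H](CC[C@](C)(/C=C/c3ccccc3)[OH:9])[C@](C)(O)CC[C@@H]12.Cn1cc[n+:4]([C:3](C)=O)c1.CC(C)C(=O)[O-:5]>>CC1(C)CCC[C@]2(C)[C@@H](CC[C@](C)(/C=C/c3ccccc3)[O:9][C:3](C)=O)[C@](C)(O)CC[C@@H]12.CC(C)C(=O)[OH:5].Cn1cc[n:4]c1`, the forecaster thought that the acetyl methylimidazolium would be a very strong electrophile with an excellent neutral leaving group. The forecaster was shown the structures, the changing bonds, the method and the questions, and no number.

B: What are we looking at?

A: The change drawn is an acyl transfer from an acyl imidazolium ion to an alcohol, with a carboxylate taking the proton.

B: Read the structures for me.

A: In the substrate O9 carries H9 and stands on a carbon that bears a methyl group, an alkene arm ending in a phenyl ring, and a chain to the ring system. The substrate has a second hydroxyl group on the ring system, and that group is untouched in the product. C3 is the carbonyl carbon of the acetyl group, bonded to N4 of the imidazolium ring. O9-C3 forms, H9-O5 forms, C3-N4 breaks and O9-H9 breaks.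

B: What would work against the step, in the forecaster's reasoning?

A: The forecaster reasoned that reaching the transition state would cost some of the attraction within the ion pair. It reasoned that the three groups around O9 would hinder its approach to C3.

B: And what would work for it?

A: The forecaster argued that charge neutralisation would give a large driving force. The isobutyrate should also be a strong base in the gas phase. The forecaster concluded that these points would outweigh the costs.

B: What would the two bonds at O9 look like at the transition state?

A: The forecaster expected O9-C3 to be fairly short but clearly longer than a finished single bond, given the strong electrophile and the hindered approach. It expected O9-H9 to be stretched past its normal length, because the carboxylate should be strongly basic.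

B: Now the calculation. What stands behind it?

A: Both energies and geometries were computed with a neural network potential, OrbMol v2. The potential imitates ωB97M-V/def2-TZVPD. The electronic energies were corrected by a small network trained on related steps at the potential's target DFT level. Barriers count from the path's first minimum, as gas-phase electronic energy; at the reactant end the molecules lie together as a single complex.

B: How high is the barrier?

A: The calculation arrives at an 11.6 kcal/mol barrier. The blind guess of 13.0 kcal/mol for the barrier ended up 1.4 kcal/mol too high. The barrier is counted from one arrangement and conformer of the partners, and a lower one is not ruled out.

B: And the energy of the whole step?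

A: For the step as drawn there is a reaction energy that comes to -17.5 kcal/mol between the minima at either end, the products lying together as one complex.

B: Take the bonds at N4 and O5 next.

A: GFN2-xTB supplied the Wiberg bond orders. The optimised structures show a C3-N4 length of 1.46 Å in the path's first minimum and a C3-N4 distance of 1.56 Å at the saddle, and the saddle point carries a bond order of 0.76 for C3-N4. At O5 the picture has a bond order of 0.40 for H9-O5, beside H9-O5 measuring 1.23 Å at the transition state and an H9-O5 distance of 0.98 Å at the end of the path.

B: Then the new bond at O9.

A: The saddle point has a bond order of 0.50 for O9-C3 in the transition structure. Next to an O9-C3 distance of 1.36 Å at the path's end stands an O9-C3 distance of 1.75 Å in the transition state. The guess of 1.75 Å for O9-C3 was right to the printed digit.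

B: That leaves O9-H9.

A: Here the saddle point has a bond order of 0.42 for O9-H9. The computed distances are an O9-H9 distance of 0.99 Å at the start of the path and an O9-H9 distance of 1.19 Å in the transition state. The forecast of 1.20 Å for O9-H9 proved 0.01 Å too long. Electronic energies hold no zero-point energy, and a hydrogen moves in this step. The path ends with the imidazole off the carbon, and a shallow adduct in between cannot be ruled out at the reference level.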